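The forecaster could see the drawn structures, the bonds that change, the level and the medium; it could see no number of the calculation. The step as drawn is `FC(F)(F)/[C:3]([C:8](c1ccccc1)=[CH2:4])=[CH:9]/[CH3:1]>>FC(F)(F)/[C:3](=[C:8](\c1ccccc1)[CH3:4])[CH:9]=[CH2:1]`.

What do the structures show? H1 sits on C1, a methyl carbon joined to C9. C9 is double-bonded to C3, C3 is joined by a single bond to C8, and C8 is double-bonded to the methylene end C4. C3 bears the trifluoromethyl group and C8 bears the phenyl group. H1-C1 breaks and H1-C4 forms, and the hydrogen passes from one end of this carbon chain to the other. In the same step, C1-C9 rises to a double bond, C9-C3 drops to a single bond, C3-C8 rises to a double bond and C8-C4 drops to a single bond.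

As drawn, from left to right, this step is a [1,5]-sigmatropic hydrogen shift.

What barrier did the structures suggest? The forecaster reasoned that a strong carbon-hydrogen bond would have to be partly broken while the pi system was delocalised over five carbons. It thought that the two substituents would act mostly at the periphery. The forecaster reasoned that the phenyl group could lend the delocalised transition state a little stabilisation. It thought that the trifluoromethyl group and the phenyl ring would add a small cost to the cyclic arrangement. The forecaster concluded that these two effects would roughly cancel and that the barrier would lie close to that of the unsubstituted case.

What look was the transition state given? The forecaster expected the tetrasubstituted double bond between C3 and C8 in the product to make the step exothermic. Even so, the transition state should stay central for a hydrogen transfer of this symmetric type. The bond to C1 should be a little shorter than the bond to C4 at that point.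

How high is the climb? What follows is electronic energy at ωB97M-V/def2-TZVP on geometries from B3LYP-D3(BJ)/def2-SVP in the gas phase wherever nothing else is named, with each barrier counted from the reactant at its lowest located minimum. For this hydrogen shift the calculation gives a barrier in electronic energy above the reactant at its lowest located minimum at ωB97M-V/def2-TZVP//B3LYP-D3(BJ)/def2-SVP in the gas phase that comes to 40.6 kcal/mol. The blind forecast of 36.0 kcal/mol for the barrier in electronic energy above the reactant at its lowest located minimum at ωB97M-V/def2-TZVP//B3LYP-D3(BJ)/def2-SVP in the gas phase lies 4.6 kcal/mol under the calculated value.

Where does the hydrogen stand at the top? The end points of the path have H1-C1 at 1.10 Å at the reactant end of the path and H1-C4 at 1.10 Å at the product end of the path. The optimised saddle point has H1-C4 at 1.42 Å at the transition state. The forecast of 1.42 Å for H1-C4 is exactly the calculated value and counts as a hit. The bond that is breaking stands in the same structure with H1-C1 at 1.43 Å. The forecast of 1.38 Å for H1-C1 is 0.05 Å shorter than the calculated value and counts as a hit.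

How does charge sit on the three atoms of the transfer? The charges are IAO charges and the bond orders are of Wiberg's kind, in the IAO basis, at B3LYP-D3(BJ)/def2-SVP. The hydrogen has 0.14 e on H1 at the reactant end of the path, then 0.15 e on H1 at the transition state. The carbon it leaves has -0.39 e on C1 at the reactant end of the path, then -0.35 e on C1 at the transition state. The carbon that receives it has -0.28 e on C4 at the reactant end of the path, then -0.35 e on C4 at the transition state.

How far has each bond come at the saddle point? The two bonds to the hydrogen show a bond order of 0.47 for H1-C4 and a bond order of 0.45 for H1-C1. Along the carbon chain the calculation has a bond order of 1.39 for C1-C9 and a bond order of 1.35 for C3-C8. The remaining two bonds of the chain carry a bond order of 1.45 for C9-C3 and a bond order of 1.35 for C8-C4. H1-C4 has covered 49% of the way to its product bond order, and H1-C1 has covered 53% of the way to its product bond order. The two forming and breaking bonds have made 51% of their change in bond order on average. The blind forecast that the transition state would be central holds: the saddle point is central.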